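`C[N+:6]([BH-:5](c1ccoc1)c1ccoc1)=[CH2:9]>>C[N:6]([B:5](c1ccoc1)c1ccoc1)[CH3:9]`

`C[N+:6]([BH-:5](c1ccco1)c1ccco1)=[CH2:9]>>C[N:6]([B:5](c1ccco1)c1ccco1)[CH3:9]`

Read from left to right, both reactions drawn here are of one class: each is a hydride shift from boron to carbon in the Lewis adduct of a borane and an imine.

The single change between the two structures is the ring carbon through which each furan ring is joined to boron. A furyl group is a five-membered ring of four carbons and one oxygen; the 3-furyl member binds both of its rings through a carbon once removed from the ring oxygen, and the 2-furyl member binds both of its rings through the carbon adjacent to the ring oxygen. In each reactant, B5 bears H5, two furyl groups and N6, and it carries a formal negative charge. N6 carries the formal positive charge, bears a methyl group and is drawn with a double bond to the methylene carbon C9. The bond changes are the same for both members: H5-C9 forms and B5-H5 breaks, while C9-N6 drops to a single bond. The varied group sits directly on B5, an atom that loses a bond, and neither ring has a bond that forms or breaks. Each product has no formal charges: C9 is now a second methyl group on N6, and B5 is bound to three atoms, namely N6 and two furyl groups.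

The kind of energy and the medium stay the same throughout: electronic energy, in the gas phase; for either member a barrier is the height above the reactant at its lowest located minimum; both levels are asked on one set of geometries, optimised at B3LYP-D3(BJ)/def2-SVP; at 1.0 kcal/mol or less a gap counts as too close to call.

At B3LYP-D3(BJ)/def2-SVP the calculation gives 31.5 kcal/mol for the 3-furyl member and 33.0 kcal/mol for the 2-furyl member: the two lie 1.5 kcal/mol apart, and the 3-furyl member has the lower barrier.

The 3-furyl member's barrier stands at 30.8 kcal/mol and the 2-furyl member's at 32.5 kcal/mol at ωB97M-V/def2-TZVP; the 3-furyl member's is the lower by 1.7 kcal/mol.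

Between B3LYP-D3(BJ)/def2-SVP and ωB97M-V/def2-TZVP the two barriers move by -0.7 kcal/mol (the 3-furyl member) and -0.5 kcal/mol (the 2-furyl member); the gap between the two, counted as the 2-furyl member's barrier less the 3-furyl member's, changes from +1.5 kcal/mol to +1.7 kcal/mol, by 0.2 kcal/mol.

Over 115 counted pairs, made of 80 reactions of this class, a barrier's move has a median size of 0.7 kcal/mol, a gap's move one of 0.8 kcal/mol, and eight of ten gaps move by no more than 1.5 kcal/mol; counted over the 75 pairs whose gap is called at B3LYP-D3(BJ)/def2-SVP: the same order at ωB97M-V/def2-TZVP in 65, the other order in none, too close to call in 10; the count holds this pair too.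

If a further pair of this class is in question, the estimate of the gap at ωB97M-V/def2-TZVP is the gap at B3LYP-D3(BJ)/def2-SVP, to within 1.5 kcal/mol in eight cases of ten; a barrier by itself moves by 0.7 kcal/mol in the median, no further than a gap (0.8 kcal/mol); none of these numbers says how accurate either level is.

Worked on this pair: a move of 0.2 kcal/mol, within the 1.5 kcal/mol that eight of ten keep; the order of the two holds, with the 3-furyl member the lower at B3LYP-D3(BJ)/def2-SVP as at ωB97M-V/def2-TZVP.

How often such an estimate holds was counted on some computed cases of the class; for further cases it may hold less often.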